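The groups at the reacting atoms can be read off the drawing of the step: `[H]/[N:2]=[C:3](\N)[N:7]1O[CH2:1]1>>N[C:3]1=[N:7]O[CH2:1][NH:2]1`. The bonds that change in this step: a carbon-nitrogen bond forms, a carbon-nitrogen bond breaks, a carbon-nitrogen single bond becomes a double bond and a carbon-nitrogen double bond becomes a single bond; the members of its class, steps that start from one molecule, drawn from a public data set and recomputed here, share this pattern. The sorting looks at the changing bonds and at which of them share an atom, at nothing beyond in the molecule; the members hold up to 9 non-hydrogen atoms.

The reactant is one neutral molecule centred on C3, a carbon that carries three nitrogen atoms. N2 stands on C3 by a double bond and bears one hydrogen. The third nitrogen on C3 is an amino group, which sits beside the two reacting nitrogens. N7 stands on C3 by a single bond and bears no hydrogen; its other two bonds lie in a three-membered ring closed by one oxygen atom and C1. C1 is a methylene carbon, bonded to N7 and to that oxygen, and in the reactant it has no bond to N2. In the step, C1-N7 breaks and the three-membered ring opens. C1-N2 forms, which places the methylene carbon on the other nitrogen. N7-C3 rises to a double bond, and C3-N2 drops to a single bond. At the saddle point the reacting atoms C1, N2, C3 and N7 form a ring of four atoms. New in the product is a five-membered ring of C3, N7, the oxygen, C1 and N2, in which N2 bears C1, C3 and its hydrogen by single bonds.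

B3LYP-D3(BJ)/def2-SVP, gas phase, for energies, geometries and harmonic frequencies alike; in this class one molecule passes through the saddle point, and both barriers count from the minimum at the reactant end of the path. To the electronic barrier is added the change in zero-point energy, the energy that a molecule's vibrations keep even at absolute zero. This step has an electronic barrier of 42.6 kcal/mol; with zero-point energy it stands at 40.8 kcal/mol: a correction of -1.8 kcal/mol. Over 76 counted steps of the class: a median correction of -2.2 kcal/mol, -3.1 kcal/mol to -1.5 kcal/mol for four in five; this step's correction lies inside that range. On a further step of the class take 2.2 kcal/mol off the electronic barrier and keep a margin of 0.9 kcal/mol: that held in at least four of five counted steps. For this step the median correction gives 40.4 kcal/mol, the computed barrier 40.8 kcal/mol: a gap of 0.4 kcal/mol, inside the margin.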